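In `C[c:8]1[n:6][n:3][cH:10][n:2][n:4]1`, a six-membered ring of four nitrogens and two carbons, a methyl group sits on C8 and a hydrogen on C10. Each of these ring carbons stands between two nitrogens: C8 between N4 and N6, C10 between N2 and N3. In `CCO[C:7]#[CH:5]`, an ethoxy group sits on C7 through its oxygen, and a hydrogen on the terminal carbon C5.

The step as drawn is `C[c:8]1[n:6][n:3][cH:10][n:2][n:4]1.CCO[C:7]#[CH:5]>>CCO[C:7]1=[CH:5][C@:8]2(C)[N:6]=[N:3][C@H:10]1[N:2]=[N:4]2`.

The step drawn here, read from left to right, is a Diels-Alder reaction of an azine with an alkyne.

Which bonds are new? C8-C5 and C10-C7 form. Methyl-bearing C8 binds hydrogen-bearing C5, and hydrogen-bearing C10 binds ethoxy-bearing C7.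

What becomes of the bonds already there? C5-C7, drawn triple in the reactant, is a double bond in the product. In the former ring, C8-N4, C8-N6, N2-C10 and N3-C10 each drop to a single bond, while N4-N2 and N6-N3 each rise to a double bond.

What is new in the shape of `CCO[C:7]1=[CH:5][C@:8]2(C)[N:6]=[N:3][C@H:10]1[N:2]=[N:4]2`? C8 and C10 are bridgeheads, joined by three bridges of two atoms each: C5 and C7, N4 and N2, N6 and N3.

In this class two molecules meet at the saddle point; its barriers here are measured from the separated molecules, at B3LYP-D3(BJ)/def2-SVP, gas phase, on that level's own geometries and harmonic frequencies. The zero-point energy is the vibrational energy left at absolute zero; the saddle point's share less the starting point's is added to the electronic barrier. This step's correction, +1.2 kcal/mol, is the barrier with zero-point energy, 13.9 kcal/mol, less the electronic barrier, 12.7 kcal/mol. Four in five corrections among 182 counted steps of this class fall between +0.8 kcal/mol and +1.5 kcal/mol; the median is +1.1 kcal/mol; the step told here lies inside that range. Once 1.1 kcal/mol was added, the electronic barrier came within the margin, 0.4 kcal/mol, of the barrier with zero-point energy in at least four of five counted steps; estimate a further step likewise. Here: 12.7 kcal/mol plus 1.1 kcal/mol makes 13.8 kcal/mol, against 13.9 kcal/mol computed: 0.1 kcal/mol apart, inside the margin.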